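Which bonds have to be made, and which broken, is read from the labelled atoms of the reaction as drawn: `O=C(C(F)(F)F)[C:3]#[N+:7][S-:8].C1CC1[C:1](C1CC1)=[O:9]>>O=C(C(F)(F)F)[C:3]1=[N:7][S:8][O:9][C:1]1(C1CC1)C1CC1`.

The step drawn here, read from left to right, is a 1,3-dipolar cycloaddition of a nitrile sulfide to a carbonyl group.

This way round is one of two ways in which these two partners could add; calculation alone does not settle which way such partners take in an experiment.

Which bonds are new on the product side? Two bonds form. C3-C1 joins the carbon of the nitrile sulfide to the carbonyl carbon of the other molecule, and S8-O9 joins the sulfur end of the nitrile sulfide to the carbonyl oxygen.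

Which bonds are gone? None is drawn as broken, and two change their drawn order instead. C3-N7 is triple on the left and double on the right, and C1-O9 drops to a single bond.

What are the two molecules on the left? In the nitrile sulfide, C3 carries a trifluoroacetyl group. N7 stands between C3 and S8 and bears a formal positive charge, while S8, the terminal atom, bears a formal negative charge. The other molecule is dicyclopropyl ketone, in which C1 carries two cyclopropyl groups beside O9.

What stands on the right? There is one molecule, with a five-membered ring and no formal charges. In its ring, S8 has N7 on one side and O9 on the other. C1 now has four single bonds: to O9, to C3 and to its two cyclopropyl groups. C3 holds the trifluoroacetyl group outside the ring.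

The two levels differ in how the energy is computed, not in the structures: the geometries are those of B3LYP-D3(BJ)/def2-SVP; the energies are electronic, in the gas phase; reaction energies are differences between the separate, relaxed molecules of the two sides.

At B3LYP/def2-SVP this step's reaction energy is -3.4 kcal/mol; at B3LYP-D3(BJ)/def2-SVP it is -14.4 kcal/mol; the shift is -11.0 kcal/mol.

For this class (67 counted steps), the shift has a median of -7.3 kcal/mol, eight of ten from -9.4 kcal/mol to -5.6 kcal/mol; not among those counted, this step lies under that span.

For a further step in this class, take 7.3 kcal/mol off the value at B3LYP/def2-SVP, and the result estimates that step's reaction energy at B3LYP-D3(BJ)/def2-SVP, give or take 2.1 kcal/mol, that span's farthest reach from its median; the margin tells how well the one level can stand in for the other in this class, not how accurate either is.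

Applied to this step, the rule turns -3.4 kcal/mol into -10.7 kcal/mol (less 7.3 kcal/mol); the value computed at B3LYP-D3(BJ)/def2-SVP is -14.4 kcal/mol, a gap of 3.7 kcal/mol, outside the margin; if the 7.3 kcal/mol is left out, the gap comes to 11.0 kcal/mol. On the same geometries the more reliable ωB97M-V/def2-TZVP gives this step a reaction energy of -27.6 kcal/mol.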